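The forecaster reasoned that the two sides of `CC(=O)[C:1]1=[CH:5][C@H:8]([Si:3](C)(C)C)[CH:6]=[CH:4]1>>CC(=O)[C:1]1=[CH:4][C@@H:6]([Si:3](C)(C)C)[CH:8]=[CH:5]1` would be one compound apart from the sense of the stereocentre. As drawn, from left to right, this step is a [1,5]-sigmatropic shift of a silyl group around a cyclopentadiene ring. The ring as drawn has five carbons. C1 bears the acetyl group, and the trimethylsilyl group stands on C8, the one saturated ring carbon, which is joined to C5 and C6. Si3-C8 breaks and Si3-C6 forms, while C1-C5 and C6-C4 drop to single bonds and C8-C5 and C4-C1 rise to double bonds.

The forecaster argued that the acetyl group would lie two atoms from the saturated carbon on either side of the arrow. It concluded that the step should be thermoneutral, and that the transition state should sit at the midpoint of the path. The forecaster pictured silicon bridging C6 and C8 symmetrically, with two equal partial bonds. Both partial bonds were expected to be stretched beyond a normal single bond, identical by symmetry. The forecaster reasoned that long, polarisable bonds to carbon would make silicon well suited to this shift. It expected the conjugated acetyl group to pull electron density from the ring and to make the delocalised pentadienyl part of the transition state comfortable. The barrier was expected to lie somewhat below what a plain carbon group would need.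

Now to the calculated structures, starting from the two ends of the path. The two minima show an Si3-C8 distance of 1.95 Å at the reactant end of the path and an Si3-C6 distance of 1.95 Å at the product end of the path. The saddle point that joins them has a single imaginary frequency of 288i cm-1. Si3-C6 makes up 50% of the stretching of the two forming and breaking bonds in the imaginary mode, and Si3-C8 makes up 50% of the stretching of the two forming and breaking bonds in the imaginary mode. On the forming side of the silicon bridge, the optimised structure has an Si3-C6 distance of 2.22 Å at the transition state. The forecast of 2.35 Å for Si3-C6 is 0.13 Å longer than the calculated value and counts as a hit. For the breaking side, the saddle point carries an Si3-C8 distance of 2.22 Å. The forecast of 2.35 Å for Si3-C8 is 0.13 Å longer than the calculated value and counts as a hit. Si3-C6 at the transition state, 2.22 Å, and Si3-C8, 2.22 Å, are about the same.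

By bond order is meant the Wiberg bond order in the IAO basis, by charge the IAO charge, at B3LYP-D3(BJ)/def2-SVP. The two silicon-carbon contacts carry Si3-C6 with a bond order of 0.36 at the transition state and Si3-C8 with a bond order of 0.37. On the ring, the saddle point has C8-C5 with a bond order of 1.37 and C4-C1 with a bond order of 1.36. The other ring pair carries C6-C4 with a bond order of 1.39 and C1-C5 with a bond order of 1.38. Si3-C6 has made 48% of its change in bond order, and Si3-C8 has made 52% of its change in bond order. Turning to how far the bonds have come, the two forming and breaking bonds have made 50% of their change in bond order on average. The blind forecast that the transition state would be central holds: this is a central transition state. Si3-C8 and Si3-C6 are about equally far along at the transition state. Along the path the bonds change in one stage, and along the path Si3-C8 and Si3-C6 change together.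

Charges come next. Silicon carries a charge of 1.13 e on Si3 at the reactant end of the path and then a charge of 1.15 e on Si3 at the transition state. C8 shows a charge of -0.36 e on C8 at the reactant end of the path and then a charge of -0.24 e on C8 at the transition state. C6 shows a charge of -0.16 e on C6 at the reactant end of the path and then a charge of -0.24 e on C6 at the transition state.

The energies come last. What follows is enthalpy at PBE0-D3(BJ)/def2-TZVP on geometries from B3LYP-D3(BJ)/def2-SVP in the gas phase wherever nothing else is named, with each barrier counted from the minimum at the reactant end of the path. Between the two minima stands a reaction energy of 0.7 kcal/mol in enthalpy between the minima at the two ends of the path at PBE0-D3(BJ)/def2-TZVP//B3LYP-D3(BJ)/def2-SVP in the gas phase. The continuum models enter here. Going from the gas phase to the SMD (solvation model based on density) continuum model of acetonitrile at B3LYP-D3(BJ)/def2-SVP, in electronic energy, moves the barrier, counted from the reactant at its lowest located minimum, by 0.5 kcal/mol, which counts as about the same. Going from the gas phase to the SMD (solvation model based on density) continuum model of toluene at B3LYP-D3(BJ)/def2-SVP, in electronic energy, moves the barrier, counted from the reactant at its lowest located minimum, by 0.2 kcal/mol, which counts as about the same. How high is the saddle point above the reactant end? Keeping the structures of the saddle point and of the minima on both sides as B3LYP-D3(BJ)/def2-SVP gave them, the barrier in enthalpy above the minimum at the reactant end of the path in the gas phase is 14.1 kcal/mol at B3LYP-D3(BJ)/def2-SVP, 15.1 kcal/mol at B3LYP/6-31G(d), 11.5 kcal/mol at M06-2X/def2-TZVP, 14.6 kcal/mol at ωB97X-D/6-311+G(d,p) and 11.8 kcal/mol at PBE0-D3(BJ)/def2-TZVP. The blind forecast of 14.5 kcal/mol for the barrier in enthalpy above the minimum at the reactant end of the path at PBE0-D3(BJ)/def2-TZVP//B3LYP-D3(BJ)/def2-SVP in the gas phase lies 2.7 kcal/mol over the calculated value.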